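What barrier does the step `C[C:7](C)([CH3:6])[C@@:1](C)(N)[CH:9]=O>>C[C:7](C)=[C:1](C)N.O=[CH:9][CH3:6]` face, and what does its transition state look like?

The forecaster judged this step a four-center fragmentation within a ring of four carbons: C1, C9, C6 and C7. The forecaster concluded that this could be no retro-ene process, since no hydrogen would be transferred. It reasoned that two sigma bonds would be exchanged for one sigma bond and one pi bond in a single cyclic arrangement.

The drawn structures give the frame for that reasoning. C1 carries a methyl group, the amino group and the aldehyde carbon C9, and its fourth neighbour is C7. C7 is a quaternary carbon with three methyl groups, and one of these methyl carbons is C6. Reading across the arrow, C1-C9 breaks and C7-C6 breaks, C6-C9 forms as the new bond, and C1-C7 rises to a double bond. C9 keeps its oxygen in the second product, and C6 becomes the methyl group on that carbon.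

The forecaster reasoned that this symmetry-disfavored suprafacial exchange would have no good orbital pathway. The amino group on C1 might help a little, and the electron-poor carbon C9 might accept the migrating methyl group, yet the forecaster concluded that these effects would only trim the barrier. Both breaking bonds should be stretched beyond a normal single bond, since the forming C6-C9 bond would have to be partly made to compensate. The forecaster expected C1-C9 to be somewhat shorter than C7-C6 at the saddle, because the amino group and the carbonyl should assist its cleavage most. The forecaster concluded that the transition state would sit centrally between reactant and products, with every changing bond in mid-change.

Now the calculation. It locates a transition state with a single imaginary frequency of 675i cm-1, and the path has a single stage. The next question is the length of each bond that changes, taken one at a time.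

The reactant end of the path has C1-C9 at 1.53 Å at the reactant end of the path, and the optimised saddle point has C1-C9 at 1.61 Å at the transition state. The forecast of 2.15 Å for C1-C9 is 0.54 Å longer than the calculated value.

The other breaking bond starts with C7-C6 at 1.54 Å at the reactant end of the path and stands at C7-C6 at 2.30 Å at the transition state. The forecast of 2.20 Å for C7-C6 is 0.10 Å shorter than the calculated value and counts as a hit.

The new bond appears with C6-C9 at 1.91 Å, and the path ends with C6-C9 at 1.50 Å at the product end of the path.

Lengths alone leave the electronic picture open, and so the bond orders come next. The bond orders are of Wiberg's kind, in the IAO basis and the charges are IAO charges, at B3LYP-D3(BJ)/def2-SVP. The three forming and breaking bonds show C1-C9 with a bond order of 0.79 at the transition state, C7-C6 with a bond order of 0.30 and C6-C9 with a bond order of 0.56. The carbon pair that ends up doubly bonded shows C1-C7 with a bond order of 1.02.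

How far has each bond travelled by this point? C1-C9 has made 17% of its change in bond order, while C7-C6 has made 70% of its change in bond order. Next, C6-C9 has made 55% of its change in bond order. The forecaster expected every changing bond to be in mid-change, but C1-C9 and C1-C7 have not travelled that far. Along the path C6-C9 changes before C1-C9, and along the path C1-C9 lags behind C7-C6. The three forming and breaking bonds have made 47% of their change in bond order on average at the transition state, and the calculation assigns a synchronicity of 0.68 at the transition state. The blind forecast that the transition state would be central holds: the saddle point is central.

The motion across the saddle point has its own division among these bonds: C6-C9 makes up 68% of the stretching of the three forming and breaking bonds in the imaginary mode, C1-C9 makes up 14% of the stretching of the three forming and breaking bonds in the imaginary mode, and C7-C6 makes up 18% of the stretching of the three forming and breaking bonds in the imaginary mode.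

What remains is the energy of the step. What follows is electronic energy at M06-2X/def2-TZVP on geometries from B3LYP-D3(BJ)/def2-SVP in the gas phase wherever nothing else is named, with each barrier counted from the minimum at the reactant end of the path. The two ends of the path are separated by a reaction energy of 12.5 kcal/mol in electronic energy between the minima at the two ends of the path at M06-2X/def2-TZVP//B3LYP-D3(BJ)/def2-SVP in the gas phase. The climb to the saddle point comes out as an 80.2 kcal/mol barrier in electronic energy above the minimum at the reactant end of the path at M06-2X/def2-TZVP//B3LYP-D3(BJ)/def2-SVP in the gas phase. The blind forecast of 68.0 kcal/mol for the barrier in electronic energy above the minimum at the reactant end of the path at M06-2X/def2-TZVP//B3LYP-D3(BJ)/def2-SVP in the gas phase lies 12.2 kcal/mol under the calculated value.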